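`O=[N+]([O-])c1ccc([C:9]#[N+:5][CH2-:3])cc1.C=[C:1]=[CH2:6]>>C=[C:1]1[CH2:3][N:5]=[C:9](c2ccc([N+](=O)[O-])cc2)[CH2:6]1`

`CC[C:9]#[N+:5][CH2-:3].C=[C:1]=[CH2:6]>>C=[C:1]1[CH2:3][N:5]=[C:9](CC)[CH2:6]1`

Each of the two reactions drawn here, read from left to right, is a 1,3-dipolar cycloaddition of a nitrile ylide to an alkene.

One group is swapped and nothing else: C9 bears a 4-nitrophenyl group in the 4-nitrophenyl member and an ethyl group in the ethyl member. In the 4-nitrophenyl member, C9 is bonded to a carbon of a benzene ring, and the nitro group stands para to that carbon; in the ethyl member, C9 is bonded to the methylene of a two-carbon chain. The changed group sits directly on C9, an atom that gains a bond.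

The rest of each ylide is the same: C3 is a methylene carbon with a formal negative charge, N5 is bonded to C3 and carries a formal positive charge, and N5 is triple-bonded to C9. The partner in both members is allene, three carbons in a row joined by two double bonds: C1 is the central carbon, C6 is one terminal methylene, and the other terminal methylene has no label.

Both members form two new bonds, C9-C6 and C3-C1. C6-C1 drops to a single bond, and the other double bond of the allene stays as drawn. No bond is drawn as breaking. The triple bond of the ylide appears as a double bond in the product.

Each product is a five-membered cyclic imine with one nitrogen in the ring. The ring runs C1, C3, N5, C9, C6. C1 carries an exocyclic methylene, and C9 carries the 4-nitrophenyl or ethyl group.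

Two barriers that lie 1.0 kcal/mol or less apart count as too close to call; all barriers here are electronic energies in the gas phase; either member's barrier starts from the separated molecules; one set of geometries, from B3LYP-D3(BJ)/def2-SVP, serves both levels.

The barriers at B3LYP/def2-SVP are 12.6 kcal/mol for the 4-nitrophenyl member and 11.4 kcal/mol for the ethyl member; between the two lies a gap of 1.2 kcal/mol, the ethyl member being the lower.

The 4-nitrophenyl member's barrier stands at 6.8 kcal/mol and the ethyl member's at 6.3 kcal/mol at B3LYP-D3(BJ)/def2-SVP, a gap of 0.5 kcal/mol: too close to call.

Set against B3LYP/def2-SVP, B3LYP-D3(BJ)/def2-SVP moves the 4-nitrophenyl member's barrier by -5.8 kcal/mol and the ethyl member's by -5.1 kcal/mol; the gap between the two, counted as the ethyl member's barrier less the 4-nitrophenyl member's, changes from -1.2 kcal/mol to -0.5 kcal/mol, by 0.7 kcal/mol.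

Among 84 counted pairs that 96 reactions of the class form, the same change of level moves a barrier by 6.9 kcal/mol in the median and a pair's gap by 0.5 kcal/mol, sizes without sign; eight of ten gaps move by 1.0 kcal/mol or less; of the 57 pairs whose gap is called at B3LYP/def2-SVP, the order at B3LYP-D3(BJ)/def2-SVP is the same in 50, the reverse in none and too close to call in 7; this pair is among those counted.

If a further pair of this class is in question, the estimate of the gap at B3LYP-D3(BJ)/def2-SVP is the gap at B3LYP/def2-SVP, to within 1.0 kcal/mol in eight cases of ten; a barrier by itself moves by 6.9 kcal/mol in the median, at least twice as far as a gap (0.5 kcal/mol); none of these numbers says how accurate either level is.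

Worked on this pair: a move of 0.7 kcal/mol, within the allowance of 1.0 kcal/mol; the pair's order, called at B3LYP/def2-SVP, comes too close to call at B3LYP-D3(BJ)/def2-SVP.

How often such an estimate holds was counted on some computed cases of the class; for further cases it may hold less often.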